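At the reactant end of the path, before any bond has started to change, there are two separate molecules: the bromoketene `O=[C:7]=[CH:1]Br` and the aldehyde `C[Si](C)(C)CC[CH:5]=[O:4]`. The whole step as drawn is `O=[C:7]=[CH:1]Br.C[Si](C)(C)CC[CH:5]=[O:4]>>C[Si](C)(C)CC[C@H:5]1[C@H:1](Br)[C:7](=O)[O:4]1`.

As drawn, from left to right, this step is a [2+2] cycloaddition of a ketene with a carbonyl compound to a beta-lactone.

Take the bromoketene atom by atom. C7 is its central carbon, with a double bond to an oxygen that carries no label and a double bond to C1. C1 is the end carbon of that chain, and it bears one hydrogen and one bromine atom. The bromine therefore sits directly on a reacting atom, while C7 carries nothing beyond its oxygen and C1.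

In the aldehyde, C5 is the carbonyl carbon and O4 is its oxygen. C5 bears one hydrogen and a chain of two methylene groups. That chain ends at a silicon atom with three methyl groups on it, which places the trimethylsilyl group two carbons away from C5. No atom of this chain carries a label, and none of its bonds appears among those that change.

Now the bonds, reading from one side of the arrow to the other. Two bonds form. C1-C5 is a new carbon-carbon bond, joining the bromine-bearing carbon of the ketene to the carbonyl carbon of the aldehyde. C7-O4 is a new carbon-oxygen bond, joining the central carbon of the ketene to the aldehyde oxygen. C1-C7 drops to a single bond. C5-O4 drops to a single bond as well.

The product end of the path is `C[Si](C)(C)CC[C@H:5]1[C@H:1](Br)[C:7](=O)[O:4]1`. Its ring is four-membered. Going round that ring, one passes C5, C1, C7 and O4, and then returns to C5. C7 keeps the oxygen it brought from the ketene, now as a carbonyl oxygen outside the ring. C1 still bears its bromine and its hydrogen. C5 still bears its hydrogen and the chain that leads to silicon. As drawn, C1 and C5 are neighbours in the ring, and each has a defined configuration in the product.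

How far a bond has come means the share that it has made of its change in Wiberg bond order between the path's two ends; energies are electronic, at B3LYP-D3(BJ)/def2-SVP, in the gas phase, counted from the complex of the two partners. 19.2 kcal/mol is the barrier, -30.0 kcal/mol the reaction energy. The saddle point has C1-C5 at 2.38 Å (bond order 0.27) and C7-O4 at 1.71 Å (bond order 0.50). There the two forming bonds have come 37% of their way on the mean; in its class, 342 steps computed alike, the median is 34% and eight of ten lie between 29% and 41%: this step lies inside that span. These steps split at their median reaction energy, -30.7 kcal/mol: the more downhill half has its saddle points at a median of 32%, the other half at 36%: 4 points apart, the more downhill half the less far along, but step by step the tie is weak (a correlation of +0.33 between reaction energy and progress; under +0.50): in this class the two halves do not part clearly; this step is of the less downhill half. Three classes computed alike, in the order of their median reaction energies, each with that median and with the median of how far the bonds have come at its saddle points: a Diels-Alder reaction, 3,848 steps: -34.9 kcal/mol, 35%; this step's class, 342 steps: -30.7 kcal/mol, 34%; a 1,5-shift of an acyl group between the two oxygens of an enol ester of a 1,3-dicarbonyl compound, 73 steps: +0.3 kcal/mol, 50%. Eight of ten or more of the steps of this step's class keep within 7 points of its median; allow for as much on a next step of the class.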